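In `[H]/N=[C:4](/N(C)N)[C:7](=[O:2])[NH:1]O` the carbon C4 carries a double bond to an imine nitrogen with its hydrogen, a single bond to a nitrogen that bears a methyl group and an amino group, and a single bond to the carbonyl carbon C7. C7 holds the carbonyl oxygen O2 and the nitrogen N1, and N1 bears a hydrogen and a hydroxyl group. The carbonyl unit stands between C4 and N1, and the molecule is open-chained, with no formal charge on any atom. The step as drawn is `[H]/N=[C:4](/N(C)N)[C:7](=[O:2])[NH:1]O>>[O+:2]#[C-:7].[H]/N=[C:4](/N(C)N)[NH:1]O`. Steps of two public data sets, computed anew, with the same pattern of forming, breaking and order-changing bonds between the same elements make up its class.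

One molecule gives two in this step. Two bonds are lost: C7-C4 breaks, and N1-C7 breaks. One new bond appears: N1-C4 forms, between two atoms that are linked through C7 in the reactant. C7 and O2 leave as carbon monoxide, `[C-:7]#[O+:2]`, where C7-O2 is drawn as a triple bond, with a formal negative charge on C7 and a formal positive charge on O2. The other product, `[H]/N=[C:4](\[NH:1]O)N(C)N`, has N1, still with its hydrogen and hydroxyl group, bonded directly to C4. The imine nitrogen and the nitrogen with the methyl and amino groups stay on C4 throughout, and none of their bonds stands among those that change. At the saddle point, three of the four labelled atoms, N1, C4 and C7, form a ring, and C7-O2 lies outside it.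

Counted from the minimum at the reactant end of the path: electronic energies, gas phase, geometries from B3LYP-D3(BJ)/def2-SVP throughout. Between B3LYP/def2-SVP and B3LYP-D3(BJ)/def2-SVP this step's barrier moves by -1.2 kcal/mol: from 82.3 kcal/mol to 81.1 kcal/mol. Eight of ten of the 58 steps of its class computed alike show a move between -1.3 kcal/mol and -0.1 kcal/mol, with a median of -0.6 kcal/mol: this step lies inside that span. What to allow for on a next step of this class computed alike: 0.7 kcal/mol around the barrier at B3LYP/def2-SVP with the class's median added, as in eight of ten or more of these steps. For this step the sum is 81.7 kcal/mol and the barrier at B3LYP-D3(BJ)/def2-SVP 81.1 kcal/mol: 0.6 kcal/mol apart, within the allowance; with nothing added the two barriers lie 1.2 kcal/mol apart; this step is one of the 58 steps counted.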